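Here on the board is what the forecaster saw: `CC(C)(C)OC(=O)[CH:9]=[N+:8]=[N-:4].FC[C:6]#[CH:5]>>CC(C)(C)OC(=O)[C@@H:9]1[N:8]=[N:4][C:6](CF)=[CH:5]1`.

The forecaster reasoned that the diazo carbon C9 should be the nucleophilic end of the dipole.

The step drawn here, read from left to right, is a 1,3-dipolar cycloaddition of a diazo compound to an alkyne.

Partner A is `CC(C)(C)OC(=O)[CH:9]=[N+:8]=[N-:4]`, which bears N4, N8 and C9, and partner B is `[CH:5]#[C:6]CF`, which bears C5 and C6.

Let us stay a moment with what the drawing alone tells us. The diazo unit runs C9, N8, N4, with a formal positive charge on N8 and a formal negative charge on N4. C9 carries a hydrogen and the ester group, and that ester group ends in a tert-butyl group. The alkyne is C5 and C6: C5 is the terminal carbon with its hydrogen, and C6 carries the fluoromethyl group. Two bonds form, C9-C5 and N4-C6, and the ring drawn in the product has five atoms: C9, N8, N4, C6 and C5. C9-N8 drops to a single bond in the drawing, C5-C6 drops from a triple to a double bond, and C9 becomes a stereocentre.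

Now we follow the forecast to its end. The fluoromethyl group was expected to pull electron density out of the triple bond and to make terminal C5 the electrophilic end of the alkyne. The forecaster concluded that C9-C5 should be the shorter contact at the saddle point and N4-C6 the clearly longer one. For the height of the climb, the forecaster reasoned that the ester group should lower the nucleophilic orbital of the dipole somewhat. The fluoromethyl group would activate the alkyne only weakly. Bringing two molecules together should then cost translational and rotational freedom, and the forecaster reasoned that this loss would add to the electronic barrier in free energy. The forecaster expected the cycloaddition to be strongly exergonic, with two sigma bonds gained at the cost of two pi bonds. The transition state should then sit on the early side.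

Let us turn to the calculation, taking the energies and then the geometry. The setting, unless another is named: free energy (low modes after Grimme, 1 atm), ωB97M-V/def2-TZVP//B3LYP-D3(BJ)/def2-SVP, the gas phase, with a barrier measured from the separated molecules.

We begin the climb in electronic energy, where the calculation gives a 12.2 kcal/mol barrier above the separated molecules, in electronic energy at B3LYP-D3(BJ)/def2-SVP in the gas phase. What does it cost to bring each partner into its shape at the saddle point? The electronic distortion energy of partner B at B3LYP-D3(BJ)/def2-SVP in the gas phase, 8.5 kcal/mol, is smaller than that of partner A, 19.7 kcal/mol. Once the two are in place, the calculation has an electronic interaction energy of -16.1 kcal/mol between the two distorted partners at the transition state at B3LYP-D3(BJ)/def2-SVP in the gas phase.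

The other end of the path comes next, with a -32.6 kcal/mol reaction energy between the separate, relaxed molecules of the two sides, in free energy (low modes after Grimme, 1 atm) at ωB97M-V/def2-TZVP//B3LYP-D3(BJ)/def2-SVP in the gas phase.

Now the climb in free energy: the computed step has a 29.6 kcal/mol barrier above the separated molecules, in free energy (low modes after Grimme, 1 atm) at ωB97M-V/def2-TZVP//B3LYP-D3(BJ)/def2-SVP in the gas phase. The blind forecast of 27.0 kcal/mol for the barrier in free energy (low modes after Grimme, 1 atm) above the separated molecules at ωB97M-V/def2-TZVP//B3LYP-D3(BJ)/def2-SVP in the gas phase turned out 2.6 kcal/mol too low.

On to the geometry of the saddle point. In the calculation the reacting atoms form a ring of five atoms, and the arrangement is s-trans: the carbonyl oxygen of the ester group lies on the side of its bond to C9 away from the double bond C9-N8.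

The optimised structure has a C9-C5 distance of 2.17 Å at the transition state. The forecast of 2.22 Å for C9-C5 turned out 0.05 Å too long, which counts as a hit. For scale, the path ends with a C9-C5 distance of 1.49 Å at the product end of the path.

On the nitrogen side of the ring we find an N4-C6 distance of 2.32 Å at the transition state. The forecast of 2.58 Å for N4-C6 turned out 0.26 Å too long. The product end of the path has an N4-C6 distance of 1.43 Å at the product end of the path.

For the bonding itself we need a convention: by bond order is meant the Wiberg bond order in the IAO basis, by charge the IAO charge, at B3LYP-D3(BJ)/def2-SVP. The two forming bonds show a bond order of 0.33 for C9-C5 at the transition state and a bond order of 0.25 for N4-C6. Those already present in the partners show a bond order of 1.25 for C9-N8, a bond order of 2.52 for C5-C6 and a bond order of 2.31 for N8-N4.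

Put as progress, C9-C5 stands at 33% of its change in bond order, and N4-C6 stands at 23% of its change in bond order. The two forming bonds have made 28% of their change in bond order on average. Along the path the bonds change in one stage. As to the look of the saddle point, the blind forecast that the transition state would be early holds: the transition state is early.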